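In the reaction `CC(C)[c:2]1[cH:4][c:3](N)[n:6][nH:7]1>>CC(C)[C:2]12[N:6]([C:3](N)=[CH:4]1)[NH:7]2`, the isopropyl group sits on C2, the amino group on C3, and one hydrogen on C4 between them. N7, bonded to C2, carries a hydrogen; N6, bonded to C3, carries none. The steps of one class all share one pattern of changing bonds between the same elements; in this step a carbon-nitrogen bond forms, an aromatic carbon-carbon bond becomes a double bond, an aromatic carbon-carbon bond becomes a single bond, two aromatic carbon-nitrogen bonds become single bonds and an aromatic nitrogen-nitrogen bond becomes a single bond; the members are steps that start from one molecule, taken from two public data sets and computed anew. Of a structure only the changing bonds, and which of them have an atom in common, decide on membership; 10 non-hydrogen atoms is the largest member's size. The reactant `CC(C)[c:2]1[cH:4][c:3](N)[n:6][nH:7]1` is an aminopyrazole, a five-membered aromatic ring of C2, C4, C3, N6 and N7 with the two nitrogens adjacent. The new bond is C2-N6: it joins two ring atoms that are not neighbours in the reactant, with N7 between them on one side and C4 and C3 on the other. C2-C4 drops to a single bond, N7-C2 drops to a single bond, C3-N6 drops to a single bond and C3-C4 rises to a double bond. The product `CC(C)[C:2]12[CH:4]=[C:3](N)[N:6]1[NH:7]2` is bicyclic: a three-membered ring of C2, N6 and N7 and a four-membered ring of C2, C4, C3 and N6 share the new bond. C2 now bears the isopropyl group and three ring bonds, N6 bears three ring bonds and no hydrogen, N7 bears its hydrogen, and the amino group on C3 and the hydrogen on C4 stand at the two ends of the new double bond. Measured from the minimum at the reactant end of the path, the two barriers share one level, B3LYP-D3(BJ)/def2-SVP in the gas phase, which also gave geometries and harmonic frequencies; in this class one molecule passes through the saddle point. At absolute zero the vibrations still hold energy, the zero-point energy; its change up to the saddle point corrects the electronic barrier. The electronic barrier of this step, 98.5 kcal/mol, becomes 95.6 kcal/mol with zero-point energy: the correction amounts to -2.9 kcal/mol. Counted over 54 of the class's steps, the correction has a median of -2.9 kcal/mol; the middle four fifths reach from -3.4 kcal/mol to -2.2 kcal/mol; the step told here lies inside that range. Taking 2.9 kcal/mol off the electronic barrier of each of these steps gave the one with zero-point energy to within 0.7 kcal/mol in at least four cases in five: the margin to keep. Checked on this step itself: 95.6 kcal/mol from the rule, 95.6 kcal/mol from the calculation, a distance of 0.0 kcal/mol, inside the margin.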